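`CC(C)[C:1]1=[CH:7][CH2:4][N:2]=[N:3][C@@H:8]1C>>CC(C)/[C:1]([CH:7]=[CH2:4])=[CH:8]\C.[N:2]#[N:3]`

`CC[C:1]1=[CH:7][CH2:4][N:2]=[N:3][C@@H:8]1C>>CC/[C:1]([CH:7]=[CH2:4])=[CH:8]\C.[N:2]#[N:3]`

The two reactions shown share their class: either one, taken from left to right as drawn, is a retro-Diels-Alder loss of dinitrogen from a 3,6-dihydropyridazine to a diene.

The isopropyl member and the ethyl member share one skeleton on the left-hand side: a single molecule, a six-membered ring that holds two adjacent nitrogen atoms joined by a double bond, one carbon-carbon double bond, and a methyl group on the ring carbon next to one of the nitrogen atoms. The right-hand side of each member holds two molecules, dinitrogen and an open-chain diene with a methylene end at C4 and a methyl group on C8. The same bonds change in both members. C4-N2 and C8-N3 are lost. C4-C7 and C1-C8 each rise to a double bond, N3-N2 rises to a triple bond, and C7-C1 drops to a single bond. The one group that differs stands on C1: isopropyl in the isopropyl member, ethyl in the ethyl member. On the left-hand side C1 is a ring carbon bonded to C7 and C8, so the group sits on an atom whose bonds change, and next to C8, which carries N3 there. C4 lies beyond C7. On the right-hand side the group sits on C1 as an inner carbon of the diene, between C7 and C8.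

Reaction energies are ranked with their signs, the more negative being the lower, and not ranked at 1.0 kcal/mol or less apart; neither the kind of energy nor the medium changes: each number is an electronic reaction energy in the gas phase; for both members the reaction energy is taken between the separate, relaxed molecules of the two sides, right-hand side less left-hand side; the four numbers rest on the structures optimised at B3LYP-D3(BJ)/def2-SVP.

For the reaction energy at M06-2X/def2-TZVP the calculation returns -33.2 kcal/mol for the isopropyl member and -36.4 kcal/mol for the ethyl member; the two differ by 3.2 kcal/mol, with the ethyl member the lower.

The reaction energies at ωB97M-V/def2-TZVP are -32.2 kcal/mol (the isopropyl member) and -35.4 kcal/mol (the ethyl member): a difference of 3.2 kcal/mol, and the ethyl member lies lower.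

The difference, the ethyl member's reaction energy less the isopropyl member's, is itself a reaction energy: that of a formal exchange, the ethyl member's reaction run forwards and the isopropyl member's run backwards.

From M06-2X/def2-TZVP to ωB97M-V/def2-TZVP, +1.0 kcal/mol is the shift of the isopropyl member's reaction energy and +1.0 kcal/mol that of the ethyl member's; the difference is -3.2 kcal/mol both times: unchanged to the tenth.

For 315 pairs from 253 reactions of the class, this change of level shifts a reaction energy by 1.2 kcal/mol and the difference within a pair by 0.3 kcal/mol, median sizes; in eight pairs out of ten the difference changes by at most 0.6 kcal/mol; for the 227 pairs that can be ranked at M06-2X/def2-TZVP, the ranking at ωB97M-V/def2-TZVP is the same in 211, reversed in none and too close to call in 16; that count includes this pair.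

If a further pair from the class is to be judged, the difference at M06-2X/def2-TZVP serves as the estimate at ωB97M-V/def2-TZVP, to within 0.6 kcal/mol eight times out of ten; in 211 of the 227 ranked pairs the lower member stays the same; single reaction energies are shifted at least twice as much, 1.2 kcal/mol against 0.3 kcal/mol in the median; the accuracy of either level is not what these counts test.

The rule holds exactly here: the difference is the same to the tenth at both settings; the ranking is the same both times: the ethyl member lies lower at M06-2X/def2-TZVP and at ωB97M-V/def2-TZVP.

How often such an estimate holds was counted on some computed cases of the class; for further cases it may hold less often.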